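What does one methyl group do to a double hydrogen transfer when it sits on the very carbon that gives up one of the two hydrogens?

Start with the structures. The aldehyde `C[CH:2]=[O:5]` meets either the amine `C[CH2:1][NH:8]C`, the methyl member, or the amine `C[NH:8][CH3:1]`, the hydrogen member. In both, H1 passes from C1 to C2 and H8 passes from N8 to O5, with six reacting atoms in a ring at the transition state. C1-N8 rises to a double bond and C2-O5 drops to a single bond. The two members differ in the group on C1 alone, and C1 is an atom that loses a bond to H1.

Three things have to be known. Does the barrier move at all? Does the change show at H1, the hydrogen on the altered carbon, or at H8, on the other side of the ring? Where does each step end?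

An energy needs its terms: unless something else is named, an energy here is an electronic energy at ωB97M-V/def2-TZVP on geometries from B3LYP-D3(BJ)/def2-SVP in the gas phase, and a barrier is counted from the complex of the two partners. On the first question, from the hydrogen member to the methyl member the barrier in electronic energy above the complex of the two partners at ωB97M-V/def2-TZVP//B3LYP-D3(BJ)/def2-SVP in the gas phase goes down by 2.5 kcal/mol, from 40.2 kcal/mol to 37.7 kcal/mol.

A look at the bonds needs terms as well: by bond order is meant the Wiberg bond order in the IAO basis, by charge the IAO charge, at B3LYP-D3(BJ)/def2-SVP. As for the place of the saddle point on the path, the transition state is central in both members.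

The group stands on C1. The bonds to ask about next are H1-C1 and C2-H1, and then the pair around H8. The methyl member shows 1.28 Å for C2-H1 and 1.37 Å for O5-H8 and 1.53 Å for H1-C1 and 1.14 Å for H8-N8 at the transition state of the methyl member. The hydrogen member shows 1.28 Å for C2-H1 and 1.33 Å for O5-H8 and 1.52 Å for H1-C1 and 1.16 Å for H8-N8 at the transition state of the hydrogen member. Set side by side, the two members are about the same in the C2-H1 distance, the H1-C1 distance, the H8-N8 distance, the charge on H1, the charge on N8, the charge on H8, the charge on O5 and the charge on C2, all at the transition state.

Is H1 evenly shared between its two carbons? At the transition state of the methyl member, H1-C1 and C2-H1 are about equally far along, and H1-C1 and C2-H1 are about equally far along at the transition state of the hydrogen member.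

And H8, between N8 and O5? At the transition state of the methyl member, H8-N8 and O5-H8 are about equally far along, and at the transition state of the hydrogen member, H8-N8 and O5-H8 are about equally far along.

How do the two hydrogens stand against each other? At the transition state of the methyl member, H1-C1 is further along than H8-N8, and at the transition state of the hydrogen member, H8-N8 is less advanced than H1-C1.

What, then, differs at the saddle point? One distance does: O5-H8 at the transition state of the methyl member, 1.37 Å, is longer than that bond at the transition state of the hydrogen member, 1.33 Å. The altered carbon itself has to be checked too, and there the charge on C1 at the transition state of the hydrogen member, -0.13 e, is more negative than that at the transition state of the methyl member, 0.03 e.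

That leaves the far end of the path, with the imine and the alcohol formed: the reaction energy in electronic energy between the minima at the two ends of the path at ωB97M-V/def2-TZVP//B3LYP-D3(BJ)/def2-SVP in the gas phase for the methyl member, -0.6 kcal/mol, is lower than that for the hydrogen member, 4.5 kcal/mol.

One last check: how do the barriers look on the method used for the geometries? The methyl member has a 30.9 kcal/mol barrier in electronic energy above the complex of the two partners at B3LYP-D3(BJ)/def2-SVP in the gas phase for the methyl member. The hydrogen member has a 33.1 kcal/mol barrier in electronic energy above the complex of the two partners at B3LYP-D3(BJ)/def2-SVP in the gas phase for the hydrogen member.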